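Which goes ahead at the saddle point of this shift, the breaking of the old carbon-carbon bond or the making of the new one?

The step as drawn: `CC(C)[C:3](=[O:5])[C@:2](O)([O-:1])[CH:9]1OCCO1>>CC(C)[C@@:3]([O-:5])([C:2](O)=[O:1])[CH:9]1OCCO1`

As drawn, from left to right, this step is a 1,2-shift of a carbon group in the hydroxide adduct of an aliphatic 1,2-diketone, the migration step of the benzilic acid rearrangement.

Reading the left side: C2 carries O1 with the negative charge, a hydroxyl group and C9. Next door, C3 is a ketone carbon, double-bonded to O5 and carrying an isopropyl group. C9 is the migrating carbon and carries one hydrogen. The group that moves is a five-membered ring with two oxygens in it. On the right, the negative charge stands on O5, and C2 has become a carboxylic acid carbon.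

Bookkeeping: C9-C3 forms and C2-C9 breaks. O1-C2 rises to a double bond, and C3-O5 drops to a single bond. Open for now: how stretched are the two carbon-carbon bonds at the saddle point?

The optimised saddle point has 2.26 Å for C9-C3 and 2.18 Å for C2-C9 at the transition state. For scale, the path has C2-C9 measuring 1.56 Å at the reactant end of the path and C9-C3 measuring 1.57 Å at the product end of the path.

Note on terms: by bond order is meant the Wiberg bond order in the IAO basis, by charge the IAO charge, at B3LYP-D3(BJ)/ma-def2-SVP (with p functions on hydrogen). How far has each carbon-carbon bond come? C2-C9 has covered 68% of the way to its product bond order at the transition state, and C9-C3 has covered 29% of the way to its product bond order. Along the path C9-C3 lags behind C2-C9. On average the two forming and breaking bonds stand at 49% of their change in bond order at the transition state, and the transition state is central. Along the path the bonds change in one stage. What about the two carbon-oxygen bonds? The saddle point shows O1-C2 with a bond order of 1.46 at the transition state and C3-O5 with a bond order of 1.46.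

What happens to the charge at the two carbons that trade the group? At the carbon being left, compare C2 with a charge of 0.37 e at the reactant end of the path with C2 with a charge of 0.43 e at the transition state. At the receiving carbon, compare C3 with a charge of 0.37 e at the reactant end of the path with C3 with a charge of 0.27 e at the transition state.

Now, how high is the pass, and where does the step end? For the energies, what follows is free energy (low modes after Grimme, 1 atm) at ωB97M-V/def2-TZVP on geometries from B3LYP-D3(BJ)/ma-def2-SVP (with p functions on hydrogen) in a conductor-like polarizable continuum model of water, with each barrier counted from the minimum at the reactant end of the path, wherever nothing else is named; the geometries were optimised in that medium too. The climb comes out as a barrier of 23.6 kcal/mol at ωB97M-V/def2-TZVP//B3LYP-D3(BJ)/ma-def2-SVP (with p functions on hydrogen) in a conductor-like polarizable continuum model of water, in free energy (low modes after Grimme, 1 atm), above the minimum at the reactant end of the path. The step ends with a reaction energy of -5.4 kcal/mol at ωB97M-V/def2-TZVP//B3LYP-D3(BJ)/ma-def2-SVP (with p functions on hydrogen) in a conductor-like polarizable continuum model of water, in free energy (low modes after Grimme, 1 atm), between the minima at the two ends of the path.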